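Take the step as drawn: `NC(=O)[C:2](CCC/[CH:5]=[CH:1]/[CH:3]=[CH2:4])=[CH2:6]>>NC(=O)[C@:2]12CCC[C@H:5]1[CH:1]=[CH:3][CH2:4][CH2:6]2`. C2 carries the amide group and is joined by a double bond to C6, a methylene end. The same carbon carries a chain of three methylene groups that runs to C5. C5 is one end of a diene that passes over C1 and C3 to C4, another methylene end. The step drawn here, read from left to right, is an intramolecular Diels-Alder reaction.

What must change? Two bonds form, C4-C6 and C5-C2. C3-C1 rises to a double bond, while C4-C3, C1-C5 and C6-C2 each drop to a single bond. The product as drawn has a six-membered ring of C5, C1, C3, C4, C6 and C2, and the chain closes a five-membered ring on the C5-C2 bond.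

At which level was this saddle point found? It and the minima on both sides were optimised at B3LYP-D3(BJ)/def2-SVP, and every other level here is a single point on those geometries. How far does the barrier differ from one level to the next, and what are the barriers themselves? What follows is electronic energy at B3LYP-D3(BJ)/def2-SVP in the gas phase, with each barrier counted from the reactant at its lowest located minimum, wherever nothing else is named.

What does the next level do to the barrier? In the calculation, with B3LYP-D3(BJ)/def2-SVP as the reference, B3LYP/6-31G(d)//B3LYP-D3(BJ)/def2-SVP gives a barrier, counted from the reactant at its lowest located minimum, that is 6.3 kcal/mol higher, in electronic energy in the gas phase. And at the level after that? With B3LYP-D3(BJ)/def2-SVP as the reference, M06-2X/6-311+G(d,p)//B3LYP-D3(BJ)/def2-SVP gives a barrier, counted from the reactant at its lowest located minimum, that is 4.2 kcal/mol higher, in electronic energy in the gas phase. A third single point is the next check, and here with B3LYP-D3(BJ)/def2-SVP as the reference, PBE0-D3(BJ)/def2-TZVP//B3LYP-D3(BJ)/def2-SVP moves the barrier, counted from the reactant at its lowest located minimum, by no more than 0.2 kcal/mol, in electronic energy in the gas phase: the two values count as about the same. The remaining two levels differ in basis set alone. What does the one do? With B3LYP-D3(BJ)/def2-SVP as the reference, ωB97X-D/6-311+G(d,p)//B3LYP-D3(BJ)/def2-SVP gives a barrier, counted from the reactant at its lowest located minimum, that is 6.3 kcal/mol higher, in electronic energy in the gas phase. And the other? With B3LYP-D3(BJ)/def2-SVP as the reference, ωB97X-D/def2-TZVP//B3LYP-D3(BJ)/def2-SVP gives a barrier, counted from the reactant at its lowest located minimum, that is 7.3 kcal/mol higher, in electronic energy in the gas phase.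

Those are differences, and a careful reader still wants the values. As computed, with the saddle point and the minima on both sides kept as optimised at B3LYP-D3(BJ)/def2-SVP, the barrier in electronic energy above the reactant at its lowest located minimum in the gas phase comes to 19.9 kcal/mol at B3LYP-D3(BJ)/def2-SVP, 26.2 kcal/mol at B3LYP/6-31G(d), 24.1 kcal/mol at M06-2X/6-311+G(d,p), 20.1 kcal/mol at PBE0-D3(BJ)/def2-TZVP, 26.2 kcal/mol at ωB97X-D/6-311+G(d,p) and 27.2 kcal/mol at ωB97X-D/def2-TZVP.

What of the other end of the path, the product? The calculation puts the step at a reaction energy of -32.8 kcal/mol in electronic energy between the reactant and the product, each at its lowest located minimum at B3LYP-D3(BJ)/def2-SVP in the gas phase. Beside it stands a reaction energy of -26.8 kcal/mol in electronic energy between the reactant and the product, each at its lowest located minimum at B3LYP/6-31G(d)//B3LYP-D3(BJ)/def2-SVP in the gas phase. Then come a reaction energy of -34.3 kcal/mol in electronic energy between the reactant and the product, each at its lowest located minimum at M06-2X/6-311+G(d,p)//B3LYP-D3(BJ)/def2-SVP in the gas phase and a reaction energy of -38.3 kcal/mol in electronic energy between the reactant and the product, each at its lowest located minimum at PBE0-D3(BJ)/def2-TZVP//B3LYP-D3(BJ)/def2-SVP in the gas phase. The remaining two levels give a reaction energy of -36.2 kcal/mol in electronic energy between the reactant and the product, each at its lowest located minimum at ωB97X-D/6-311+G(d,p)//B3LYP-D3(BJ)/def2-SVP in the gas phase and a reaction energy of -34.9 kcal/mol in electronic energy between the reactant and the product, each at its lowest located minimum at ωB97X-D/def2-TZVP//B3LYP-D3(BJ)/def2-SVP in the gas phase.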